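The question asks which bonds change in the step `CCOC/[C:3]([CH2:4]OCC)=[O+:1]/[O-:7]>>CCOC/[C:3](=[CH:4]\OCC)[O:1][OH:7]` and what barrier the calculation gives for it. C3 carries two ethoxymethyl groups and a double bond to O1. C4 is the methylene carbon of one of these groups, and it bears an ethoxy group, one further hydrogen and H4. O1 carries the formal positive charge and is bonded to O7, the end oxygen, which carries the formal negative charge. The step drawn here, read from left to right, is a 1,4-shift of a hydrogen from the syn alkyl group of a carbonyl oxide to its end oxygen. The chain C4, C3, O1, O7 links the atom that gives up the hydrogen to the atom that receives it. H4-C4 breaks and H4-O7 forms. In the same step C4-C3 rises to a double bond and C3-O1 drops to a single bond. The product carries no formal charges: C4 now bears the ethoxy group and one hydrogen, C3 bears O1 and the other ethoxymethyl group, and O1 and O7 make up a hydroperoxy group that ends in H4.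

Barriers from the reactant at its lowest located minimum, in electronic energy, in the gas phase, on geometries optimised at B3LYP-D3(BJ)/def2-SVP. +0.5 kcal/mol: by so much this step's barrier moves from B3LYP/def2-SVP, 15.2 kcal/mol, to B3LYP-D3(BJ)/def2-SVP, 15.7 kcal/mol. Eight of ten of the 52 steps of its class computed alike show a move between -0.6 kcal/mol and +1.9 kcal/mol, with a median of +0.2 kcal/mol: this step lies inside that span. A small median move, +0.2 kcal/mol: the allowance is what to mind; for a next step of this class computed alike, add the class's median to its barrier at B3LYP/def2-SVP and allow 1.7 kcal/mol either way for the barrier at B3LYP-D3(BJ)/def2-SVP: the sum lay that near in eight of ten or more of the steps counted. On this step itself the barrier at B3LYP/def2-SVP lies 0.5 kcal/mol from the one at B3LYP-D3(BJ)/def2-SVP; the median added brings it to 15.4 kcal/mol, 0.3 kcal/mol away: within the allowance. The 52 steps counted include this step.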